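A cyano group sits at one end of a two-carbon chain and a hydroperoxide group at the other: `N#[C:1][CH2:8][CH2:6][O:7]O>>[CH2:8]=[CH2:6].N#[C:1][O:7]O`. A class here gathers steps in which the same bonds change; in this step a carbon-oxygen bond forms, a carbon-carbon bond breaks, a carbon-oxygen bond breaks and a carbon-carbon single bond becomes a double bond; its fellow members are steps that start from one molecule, from two public data sets, recomputed here. For the class it counts which bonds change and which of them share an atom, nothing else in the molecule; no member has more than 10 non-hydrogen atoms. The reactant is a single open-chain molecule, a hydroperoxide whose chain runs from the cyano carbon C1 through the methylene carbons C8 and C6 to O7. C1 carries a triple bond to nitrogen and one single bond, to C8. C8 and C6 each carry two hydrogens and no other substituent. O7 is bonded to C6 and to the second oxygen of the hydroperoxide group, and that second oxygen carries a hydrogen. The reacting atoms are C1, C8, C6 and O7, joined in that order along the chain. O7-C1 forms, joining the two ends of this stretch. C8-C1 breaks, and C6-O7 breaks in the same step. C6-C8 rises to a double bond. At the saddle point the reacting atoms form a ring of four atoms. The products are two molecules. One is ethene, in which C8 and C6 share the new double bond and each bears two hydrogens. The other is a peroxide with the new bond between C1 and O7: C1 now bears O7 in place of C8, and O7 bears C1 in place of C6. B3LYP-D3(BJ)/def2-SVP for energies, geometries and harmonic frequencies alike, an ideal gas at 298.15 K and 1 atm; in this class one molecule passes through the saddle point, and barriers count from the minimum at the reactant end of the path. Three terms lead from the electronic barrier to the free energy of activation: zero-point energy, thermal enthalpy, and minus the temperature times the entropy, each as a change. For this step the calculation gives 75.8 kcal/mol in electronic energy and 73.9 kcal/mol in free energy: its correction is -1.9 kcal/mol. Over 325 counted steps of the class: a median correction of -2.8 kcal/mol, -4.6 kcal/mol to -1.5 kcal/mol for four in five; this step's correction lies inside that range. For a further step of the class: its electronic barrier less 2.8 kcal/mol, margin 1.8 kcal/mol: enough in at least four of five counted steps. For this step the median correction gives 73.0 kcal/mol, the computed barrier 73.9 kcal/mol: a gap of 0.9 kcal/mol, inside the margin. B3LYP-D3(BJ)/def2-SVP puts this step's electronic barrier too low: on the same geometries ωB97M-V/def2-TZVP gives 84.2 kcal/mol.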